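The question is which bonds change when this alkyne meets this borane, and what barrier the calculation gives for the step. In the alkyne `C[C:9]#[C:8]C` each of the two carbons of the triple bond, C8 and C9, bears one methyl group and no hydrogen, and the two ends are alike as drawn. In the borane `c1coc(O[BH:2]Oc2ccco2)c1` the boron atom B2 has three neighbours: the hydrogen H2 and two oxygen atoms. Each of these oxygen atoms links boron to a furan ring, at the ring carbon next to the ring oxygen. The furan ring as drawn has five atoms, four carbons and one oxygen. The reaction as drawn is `C[C:9]#[C:8]C.c1coc(O[BH:2]Oc2ccco2)c1>>C/[C:9](=[CH:8]\C)[B:2](Oc1ccco1)Oc1ccco1`. The step drawn here, read from left to right, is a hydroboration of an alkyne by a free monomeric borane, boron and hydrogen adding to one side over four centres. Two bonds form, C9-B2 and C8-H2, and one breaks, B2-H2. C9-C8, a triple bond in the alkyne, drops to a double bond. In the product `C/[CH:8]=[C:9](\C)[B:2](Oc1ccco1)Oc1ccco1` C9 bears B2 beside its methyl group, C8 bears the former H2 beside its methyl group, and the two methyl groups stand cis across the double bond. Electronic energies in the gas phase, barriers from the separated molecules; both levels on geometries from B3LYP-D3(BJ)/def2-SVP. +5.6 kcal/mol: by so much this step's barrier moves from B3LYP-D3(BJ)/def2-SVP, 16.6 kcal/mol, to B3LYP-D3(BJ)/def2-TZVP, 22.2 kcal/mol. Of its class 67 steps are computed alike: for them that move has a median of +4.1 kcal/mol, and eight of ten lie between +3.5 kcal/mol and +5.6 kcal/mol: this step lies at the upper edge of that span. The barrier at B3LYP-D3(BJ)/def2-TZVP of a next step computed alike is estimated by its barrier at B3LYP-D3(BJ)/def2-SVP with the class's median added, give or take 1.5 kcal/mol: of the steps counted, eight of ten or more bear that out. With nothing added this step's barrier at B3LYP-D3(BJ)/def2-SVP lies 5.6 kcal/mol from the one at B3LYP-D3(BJ)/def2-TZVP; the class's median brings it to 20.7 kcal/mol, which is 1.5 kcal/mol off: within the allowance. This step is one of the 67 steps counted.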